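Look at what sits on the reacting atoms in `[H]/N=[CH:5]/[O:4][CH2:6][NH2:9]>>[O:4]=[CH2:6].[H]/N=[CH:5]/[NH2:9]`: you have a carbon, C5, carrying one hydrogen and a doubly bonded imine nitrogen with a hydrogen of its own, and a methylene carbon, C6, carrying the amino group of N9. The class of this step gathers steps that start from one molecule, drawn from two public data sets and recomputed at one level, in each of which, as here, a carbon-nitrogen bond forms, a carbon-nitrogen bond breaks, a carbon-oxygen bond breaks and a carbon-oxygen single bond becomes a double bond. In the steps of one class the same bonds change and the same ones share an atom; the members have at most 10 non-hydrogen atoms.

What links those two carbons? O4 does, as a single oxygen bridge bonded to both of them, and the whole molecule is one open chain with no ring anywhere in it. Which atoms do you need to watch? Four of them: C5, O4, C6 and N9. Which bonds change among those four? The N9-C5 bond forms, joining the amino nitrogen to the imine carbon. The C5-O4 bond breaks, and the C6-N9 bond breaks. The C6-O4 bond rises to a double bond. What do the four atoms make at the saddle point? There they form a ring of four atoms. What do you hold at the end of the step? Two molecules from one: formaldehyde, with O4 now a carbonyl oxygen on C6, and formamidine, with C5 now bearing N9.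

B3LYP-D3(BJ)/def2-SVP, gas phase, for energies, geometries and harmonic frequencies alike; in this class one molecule passes through the saddle point, and both barriers count from the minimum at the reactant end of the path. Zero-point energy is what a molecule's vibrations keep at absolute zero; a barrier takes in its change from starting point to saddle point. -1.1 kcal/mol: that is the correction of this step, whose barrier is 50.3 kcal/mol in electronic energy and 49.2 kcal/mol with zero-point energy. The class is counted over 123 steps: their median correction is -1.9 kcal/mol, and four in five of them fall between -2.9 kcal/mol and -1.2 kcal/mol; the step told here lies over that range. With only the electronic barrier of a further step in hand: take off 1.9 kcal/mol, keep 1.0 kcal/mol as margin; at least four of five counted steps lay inside. What the median correction gives here, 48.4 kcal/mol, misses the computed 49.2 kcal/mol by 0.8 kcal/mol: inside the margin; the margin is the longer of that range's two sides from the median, so a step beyond the end nearer the median can still lie inside it.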